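In the reactant, `[CH2-:9][S@@+:6]([c:2]1ccccc1Cl)[C:5](C)(C)[CH3:7]`, a positively charged sulfur, S6, carries three groups. A tert-butyl group is attached through C5, a benzene ring through C2, and a methylene carbon, C9, bears the formal negative charge. The ring has its chlorine on the carbon next to C2. C5 holds two methyl groups besides C7, and C7 holds the hydrogen H7, which lies two bonds from C5 and three from S6. The step as drawn is `C[C:5](C)([S@@+:6]([CH2-:9])[c:2]1ccccc1Cl)[CH3:7]>>Clc1cccc[c:2]1[S:6][CH3:9].C[C:5](C)=[CH2:7]`.

The step drawn here, read from left to right, is an alpha',beta elimination of a free sulfonium ylide over five centres, the ylide carbon taking the beta hydrogen, giving an alkene and a sulfide.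

Reading the two sides against each other, H7-C9 forms, H7-C7 breaks and C5-S6 breaks. C7-C5 rises to a double bond. On the right, S6 is a neutral sulfur that holds C9, now a methyl group, and C2, and the formal charges of the left side are gone.

The saddle point and the minima on both sides were optimised at B3LYP-D3(BJ)/def2-SVP in gas phase, and every other level in this discussion is a single point on those structures. How high is the saddle point at the level that located it? What does each other level give for the same structures, and how far does each stand from that first value?

Throughout, unless something else is named, barriers are counted from the reactant at its lowest located minimum and given in electronic energy, in the gas phase, at B3LYP-D3(BJ)/def2-SVP. The reactant faces an 8.5 kcal/mol barrier in electronic energy above the reactant at its lowest located minimum at B3LYP-D3(BJ)/def2-SVP in the gas phase. The first single point yields a 10.2 kcal/mol barrier in electronic energy above the reactant at its lowest located minimum at B3LYP/6-31G(d)//B3LYP-D3(BJ)/def2-SVP in the gas phase. The next brings a 12.1 kcal/mol barrier in electronic energy above the reactant at its lowest located minimum at B3LYP-D3(BJ)/def2-TZVP//B3LYP-D3(BJ)/def2-SVP in the gas phase. A different functional on that same basis set has a 14.2 kcal/mol barrier in electronic energy above the reactant at its lowest located minimum at PBE0-D3(BJ)/def2-TZVP//B3LYP-D3(BJ)/def2-SVP in the gas phase. A third functional enters with a 14.0 kcal/mol barrier in electronic energy above the reactant at its lowest located minimum at ωB97X-D/def2-SVP//B3LYP-D3(BJ)/def2-SVP in the gas phase. On the next basis set, that third functional shows an 18.1 kcal/mol barrier in electronic energy above the reactant at its lowest located minimum at ωB97X-D/def2-TZVP//B3LYP-D3(BJ)/def2-SVP in the gas phase.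

What separates the reactant from the sulfide `CSc1ccccc1Cl` and the alkene `C=C(C)C` once the two stand apart? The structures themselves carry a reaction energy of -32.7 kcal/mol in electronic energy between the separate, relaxed molecules of the two sides at B3LYP-D3(BJ)/def2-SVP in the gas phase. The single points, in the same order, begin with a reaction energy of -46.0 kcal/mol in electronic energy between the separate, relaxed molecules of the two sides at B3LYP/6-31G(d)//B3LYP-D3(BJ)/def2-SVP in the gas phase. The next is a reaction energy of -32.1 kcal/mol in electronic energy between the separate, relaxed molecules of the two sides at B3LYP-D3(BJ)/def2-TZVP//B3LYP-D3(BJ)/def2-SVP in the gas phase. Then comes a reaction energy of -27.8 kcal/mol in electronic energy between the separate, relaxed molecules of the two sides at PBE0-D3(BJ)/def2-TZVP//B3LYP-D3(BJ)/def2-SVP in the gas phase. After it stands a reaction energy of -33.5 kcal/mol in electronic energy between the separate, relaxed molecules of the two sides at ωB97X-D/def2-SVP//B3LYP-D3(BJ)/def2-SVP in the gas phase. The series closes with a reaction energy of -31.9 kcal/mol in electronic energy between the separate, relaxed molecules of the two sides at ωB97X-D/def2-TZVP//B3LYP-D3(BJ)/def2-SVP in the gas phase.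

Now the shifts of the barrier, level by level, in that same order. For the first single point, set against B3LYP-D3(BJ)/def2-SVP, B3LYP/6-31G(d)//B3LYP-D3(BJ)/def2-SVP raises the barrier, counted from the reactant at its lowest located minimum, by 1.7 kcal/mol; both barriers are in electronic energy in the gas phase. For the second, set against B3LYP-D3(BJ)/def2-SVP, B3LYP-D3(BJ)/def2-TZVP//B3LYP-D3(BJ)/def2-SVP raises the barrier, counted from the reactant at its lowest located minimum, by 3.6 kcal/mol; both barriers are in electronic energy in the gas phase. With the change of functional, set against B3LYP-D3(BJ)/def2-SVP, PBE0-D3(BJ)/def2-TZVP//B3LYP-D3(BJ)/def2-SVP raises the barrier, counted from the reactant at its lowest located minimum, by 5.7 kcal/mol; both barriers are in electronic energy in the gas phase. With the third functional, set against B3LYP-D3(BJ)/def2-SVP, ωB97X-D/def2-SVP//B3LYP-D3(BJ)/def2-SVP raises the barrier, counted from the reactant at its lowest located minimum, by 5.5 kcal/mol; both barriers are in electronic energy in the gas phase. Finally, set against B3LYP-D3(BJ)/def2-SVP, ωB97X-D/def2-TZVP//B3LYP-D3(BJ)/def2-SVP raises the barrier, counted from the reactant at its lowest located minimum, by 9.6 kcal/mol; both barriers are in electronic energy in the gas phase.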